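In the reaction `[N-:9]=[N+:8]=[O:1].c1cc(C[C:5]#[CH:7])co1>>c1cc(C[c:5]2[o:1][n:8][n:9][cH:7]2)co1`, the internal alkyne carbon C5 bears a methylene group that links it to a furan ring, and the terminal alkyne carbon C7 bears one hydrogen. The step drawn here, read from left to right, is a 1,3-dipolar cycloaddition of nitrous oxide to an alkyne. Nitrous oxide, `[N-:9]=[N+:8]=[O:1]`, is drawn as a three-atom chain: O1 stands at one end and carries no formal charge, N8 in the centre carries the formal positive charge, and N9 at the other end carries the formal negative charge. The alkyne `[CH:7]#[C:5]Cc1ccoc1` holds its triple bond between C5 and C7, and the methylene group attaches to the furan at the ring carbon beta to the ring oxygen. Two bonds form: O1-C5 joins the oxygen end of the chain to the substituted alkyne carbon, and N9-C7 joins the nitrogen end to the terminal one. O1-N8 drops to a single bond, and C5-C7 drops to a double bond. The product `c1cc(C[c:5]2[cH:7][n:9][n:8][o:1]2)co1` holds a new five-membered ring of one oxygen, two nitrogens and two carbons, in which C5 bears the methylene group and C7 bears the hydrogen. Electronic energies in the gas phase, barriers from the separated molecules; both levels on geometries from B3LYP-D3(BJ)/def2-SVP. This step's barrier is 22.1 kcal/mol at B3LYP-D3(BJ)/def2-SVP and 25.2 kcal/mol at B3LYP-D3(BJ)/def2-TZVP: it moves by +3.1 kcal/mol. Computed alike, 119 steps of its class show a median move of +3.2 kcal/mol; between +2.9 kcal/mol and +3.5 kcal/mol fall eight of ten moves: this step lies inside that span. The B3LYP-D3(BJ)/def2-TZVP barrier of a next step computed alike is estimated from its B3LYP-D3(BJ)/def2-SVP barrier by adding the class's median, and 0.3 kcal/mol is the allowance: among the steps counted the allowance covered eight of ten or more. Two distances for this step: 3.1 kcal/mol between its barriers at B3LYP-D3(BJ)/def2-SVP and at B3LYP-D3(BJ)/def2-TZVP as they stand, 0.1 kcal/mol once the median is added (25.3 kcal/mol): the latter is within the allowance. This step belongs to the 119 steps counted.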